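The bonds to be made and broken can be read straight off the drawing: `[CH:8]#[N+:9][S-:2].CC[C:6]#[C:5]C(=O)OC>>CC[c:6]1[s:2][n:9][cH:8][c:5]1C(=O)OC`. The step drawn here, read from left to right, is a 1,3-dipolar cycloaddition of a nitrile sulfide to an alkyne.

Two bonds have to be made, C8-C5 and S2-C6. Nothing has to be broken outright: no atom leaves, and every atom of the two starting molecules ends up in the product. Two further bonds change. C8-N9 and C5-C6 are drawn as triple bonds in the starting molecules and as ring bonds in the product, so each goes down in order.

Take the nitrile sulfide, `[CH:8]#[N+:9][S-:2]`. It is a chain of three heavy atoms, C8, N9 and S2, in that order. C8 carries one hydrogen and is otherwise bonded to N9 alone. N9 bears the formal positive charge and has S2 as its other neighbour. S2 bears the formal negative charge and has N9 as its one neighbour. The two ends of this chain, C8 and S2, take up the new bonds, and N9 in the middle gains no new partner.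

Now the alkyne, `CC[C:6]#[C:5]C(=O)OC`. Its triple bond joins C5 and C6, and the two ends are different. C5 carries a methyl ester group, attached through the carbonyl carbon, so a carbonyl stands directly next to this reacting atom. C6 carries an ethyl group, attached through its methylene carbon. Neither alkyne carbon has a hydrogen.

The labels fix which end goes where. C8, with its hydrogen, bonds to C5, the carbon with the ester group, and S2 bonds to C6, the carbon with the ethyl group.

The product is `CC[c:6]1[s:2][n:9][cH:8][c:5]1C(=O)OC`. It holds a five-membered ring of one sulfur, one nitrogen and three carbons. Going round it, the atoms run S2, N9, C8, C5, C6 and back to S2. The ester group stays on C5, the ethyl group stays on C6 and the hydrogen stays on C8, while S2 and N9 carry no substituent. The ester and ethyl groups thus stand on neighbouring ring atoms, and the ethyl-bearing C6 is bonded to S2.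

Energies are electronic, at B3LYP-D3(BJ)/def2-SVP in the gas phase, counted from the complex of the two partners; how far a bond has come means the share made of its change in Wiberg bond order between the path's two ends. This step's barrier is 14.5 kcal/mol and its reaction energy -79.2 kcal/mol. At the saddle point C8-C5 measures 2.30 Å (bond order 0.21) and S2-C6 measures 2.87 Å (bond order 0.19). The 205 steps of its class, computed alike, have a median of 18% for how far the two forming bonds have come at the saddle point, and eight of ten lie between 16% and 20%; here it is 16% on the mean: this step lies at the lower edge of that span, within a point of its end. Up to a reaction energy of -75.4 kcal/mol, their median, these steps make up the more downhill half, with saddle points at a median of 17%; the other half at 19%: in this class the bonds have come less far at the saddle points of the more downhill steps; this step is of the more downhill half. From class to class: of the 87 classes computed alike, the third whose median reaction energies are the most downhill (-107.9 kcal/mol to -31.5 kcal/mol) has its classes' saddle points at a median of 27%, the middle third 39%, the third at the uphill end (-9.5 kcal/mol to +39.7 kcal/mol) 51%; this step's class, at -75.4 kcal/mol, is of the first third; for related steps textbooks know this direction, the more downhill the earlier the saddle point, as the Hammond postulate. On a next step of this step's class allow for 2 points to either side of the class's median: eight of ten or more of its steps lie within that; less far the more downhill that next step is. With the geometries unchanged, a better level, ωB97M-V/def2-TZVP, gives this step a reaction energy of -87.1 kcal/mol. At ωB97M-V/def2-TZVP the median reaction energy for this step's class would be about -83 kcal/mol in place of -75.4 kcal/mol.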